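Look at the step first, `[Pd+:5]<-1<-2(<-[CH2:1]=[CH2:3]1)([c:4]1c(C[C@H](Oc3ccc(Cl)cc3)C(=O)O)cccc1)<-[P:6](C(C)C)(CC[P:2]2(C(C)C)C(C)C)C(C)C>>[Pd+:5]<-12(<-[c:4]3([CH2:3][CH2:1]2)c(cccc3)C[C@@H](C(=O)O)Oc2ccc(Cl)cc2)<-[P:2](C(C)C)(C(C)C)CC[P:6]1(C(C)C)C(C)C`, and then at your question: what does the aryl carbon do here?

Walk in from the chlorine at the far end of the starting complex. It sits on a benzene ring, and an oxygen joins that ring to a carbon bearing a carboxylic acid group. A methylene links this carbon to the other benzene ring, at the position next to C4, and C4 is bonded to Pd5. Around Pd5 also sit the alkene carbons C1 and C3 and the phosphorus atoms P2 and P6. At the start Pd5 bears bis(diisopropylphosphino)ethane. The system carries one positive charge in all, with no counterion. That brings us to your answer. The step is the shift of an aryl carbon from cationic palladium to a bound alkene. As drawn, C4-C3 forms, Pd5-C3 breaks, C1-C3 drops to a single bond, Pd5-C1 goes from dative to single and Pd5-C4 loosens. Both energies and geometries were produced by a neural network potential, OrbMol v2. C4 stays on Pd5 at the end in a looser hold, drawn as an arrow. Two notes on the drawn forms belong here. On Pd5, C4 lies opposite P6 at the start and C1 opposite P2 at the end, and no rearranged form was examined. At the start the alkene already lies near the plane of the other ligands, and the cost of turning it from an upright form is not counted.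

The forecaster saw the drawing, the kind of step, the method and a note on the starting form, but no number. The forecaster reasoned that a cationic square-planar metal left the alkene strongly polarised and activated, and that the aryl carbon C4 was a good migrating group. It judged that the isopropyl groups of the electron-rich chelate crowded the coordination plane and, together with the ortho side chain, pushed the start up in energy, while the alkene needed little turning; that pointed to a moderate barrier, a little below that of an unhindered phenyl. It held that P6, lying opposite C4, weakened that bond and helped the aryl group move. It pictured the aryl ring turning its pi face toward the alkene, with C4 keeping contact with the metal in a three-centred arrangement, which implied an early-to-central saddle point and only a little stretch from a normal metal-aryl bond. It counted a pi bond and a metal-aryl bond traded for a carbon-carbon sigma bond and a metal-alkyl bond, which was clearly downhill. It let the weak hold of the cationic metal on C4 repay part of the lost alkene bond, let chelate strain and the crowded side chain limit the gain, and treated the carboxylic acid and aryloxy groups as spectators.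

Now to what the calculation found, beginning with the carbons that join. C4-C3 runs from 2.68 Å at the start to 2.07 Å at the transition state and to 1.52 Å at the end. On C4-C3 at the transition state the forecaster named 2.03 Å, which is 0.04 Å too short. Pd5-C4 is 2.06 Å at the start and 2.15 Å at the transition state. On Pd5-C4 at the saddle the forecaster gave 2.11 Å, which is 0.04 Å too short. At the saddle point Pd5-C3 is 2.31 Å; it is 2.34 Å at the start and 2.73 Å at the end. C1-C3 is 1.36 Å at the start, 1.42 Å at the transition state and 1.52 Å at the end. Pd5-C1 goes from 2.12 Å at the saddle to 2.07 Å at the end. Then comes the phosphorus side of the metal. Pd5-P6 is 2.40 Å at the start, 2.32 Å in the transition state and 2.25 Å at the end. At the start the angle P6-Pd5-P2 is 85°, at the saddle point 85°, at the end 87°.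

Now turn to the energies. OrbMol v2 approximates ωB97M-V/def2-TZVPD; a small network taught at that level on similar steps corrected its electronic energies. Keep that in mind for the figures that follow. Counting starts at the first minimum, with gas-phase electronic energy. The path from the start to the end crosses a 5.7 kcal/mol barrier. A single initial conformer underlies the barrier. On the barrier the forecaster said 14.0 kcal/mol, which is 8.3 kcal/mol too high. The end lies 20.9 kcal/mol below the start. The step then carries an activation barrier of 26.6 kcal/mol for the way back. For end minus start the forecast came to -15.0 kcal/mol, 5.9 kcal/mol too high.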